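What happens to this molecule when its two methoxy groups trade places, and how far is the barrier of that step corrected?

Let us begin with what the drawing gives: `C[O:3][CH2:8][C@@:7](N)(O)[O:9]C>>C[O:3][C@@:7](N)(O)[CH2:8][O:9]C`. The reactant is one uncharged open-chain molecule, and its two reacting carbons, C7 and C8, are bonded to each other. C7 is a stereocentre with four different neighbours: an amino group, a hydroxyl group, the oxygen O9 of a methoxy group, and the methylene carbon C8. Next to it, C8 bears two hydrogens and the oxygen O3 of the second methoxy group. In this step two carbon-oxygen bonds form and two carbon-oxygen bonds break; the steps of its class, steps that start from one molecule, taken from two public data sets and computed anew, all share this pattern of bonds between the same elements. Membership goes by the changing bonds and by which of them share an atom, not by what else the molecule bears; the largest member has 9 non-hydrogen atoms.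

Now take the two carbons in turn. At C7, the bond C7-O9 breaks and the new bond C7-O3 forms. At C8, the bond C8-O3 breaks and the new bond C8-O9 forms. O3 and O9 each belong to two of the four changing bonds, and so do C7 and C8. At the saddle point these reacting atoms form a ring of four atoms, with C7, O3, C8 and O9 in that sequence around it. What is new in the product is that C7 bears O3 and C8 bears O9; the mark of handedness at C7 is reversed in its plain structure, so the product is the mirror image of the reactant.

The two barriers are taken from the minimum at the reactant end of the path; one level serves throughout, B3LYP-D3(BJ)/def2-SVP, for geometries and harmonic frequencies too; free energies are for an ideal gas at 1 atm, 298.15 K; in this class one molecule passes through the saddle point. To reach a free energy of activation the electronic barrier is corrected for zero-point energy, for thermal enthalpy and, through minus the temperature times its change, for entropy. This step's barrier goes from 75.9 kcal/mol in electronic energy to 69.9 kcal/mol in free energy: by -6.0 kcal/mol. Among 127 steps of this class the correction runs from -4.9 kcal/mol to -2.6 kcal/mol in four cases of five, with -3.5 kcal/mol as its median; the step told here lies under that range. A margin of 1.4 kcal/mol around the electronic barrier less 3.5 kcal/mol took in at least four in five of these steps: keep it for a further step. On this step the rule predicts 72.4 kcal/mol, the calculation finds 69.9 kcal/mol, 2.5 kcal/mol away, outside the margin.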